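`C[C:3](C)=[O+:8][O-:7].Fc1cc(F)cc(C[NH2:9])c1`

Two bonds have to be made and one broken: C3-N9 and O7-H9 form, and N9-H9 breaks. The reaction as drawn is `C[C:3](C)=[O+:8][O-:7].Fc1cc(F)cc(C[NH2:9])c1>>C[C:3](C)([O:8][OH:7])[NH:9]Cc1cc(F)cc(F)c1`. The step drawn here, read from left to right, is an addition of an N-H bond across a carbonyl oxide. On the left, C3 carries two methyl groups and a double bond to O8; O8 bears a formal positive charge and is bonded to O7, which bears a formal negative charge. The second molecule is a primary amine: N9 holds two hydrogens, H9 among them, and a methylene group links it to a benzene ring. That ring carries two fluorine atoms. On the right, C3 is bonded to N9, O8 and the two methyl groups, O7 carries the former H9, and the formal charges are gone. C3-O8 drops to a single bond. The ring, the fluorine atoms and the methylene group stand outside the bonds that are drawn as changing. The drawing names these changes and leaves their course along the path open.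

Two conventions come in here. By bond order is meant the Wiberg bond order in the IAO basis, by charge the IAO charge. Unless something else is named, barriers are counted from the complex of the two partners and given in electronic energy, in the gas phase, at B3LYP-D3(BJ)/def2-SVP. The atoms to watch are C3 and N9, and with them O7 and H9. At 2% of the stretch of the path in which the bonds change, the electronic energy at B3LYP-D3(BJ)/def2-SVP in the gas phase is 5.6 kcal/mol above the complex of the two partners, with C3-N9 at 2.42 Å (bond order 0.11), O7-H9 at 2.00 Å (0.07), N9-H9 at 1.03 Å (0.85).

Where does the transition state lie? The transition state comes at 41% of the stretch of the path in which the bonds change. How high is the saddle point? The calculation finds a barrier that comes to 7.5 kcal/mol above the complex of the two partners, in electronic energy at B3LYP-D3(BJ)/def2-SVP in the gas phase. Beside it stands a barrier that comes to 7.1 kcal/mol above the complex of the two partners, in electronic energy at ωB97M-V/def2-TZVP//B3LYP-D3(BJ)/def2-SVP in the gas phase.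

Do the bonds change together or one after the other? Along the path O7-H9 and N9-H9 change together. For the new bond at C3, the comparison runs pair by pair at the saddle point. At the transition state, O7-H9 is less advanced than C3-N9. At the transition state, C3-N9 is further along than N9-H9. Each bond also has its own mark on the stretch. For the new bond at C3, C3-N9 is half changed at 55% of the stretch of the path in which the bonds change. The transfer of H9 has two marks: O7-H9 is half changed at 71% of that stretch, and N9-H9 is half changed at 72% of that stretch. The path runs in two stages through a single transition state, with no minimum between them.

How far have the three bonds gone at the saddle point? The three forming and breaking bonds have made 20% of their change in bond order at the transition state, on average: by that measure (under 40% early, over 60% late) it is early; where it lies on the way, in per cent of the stretch, is another measure. Now the distances at the saddle point, for C3 and N9, O7 and H9. At 41% of the stretch of the path in which the bonds change, the electronic energy at B3LYP-D3(BJ)/def2-SVP in the gas phase is 7.5 kcal/mol above the complex of the two partners, with C3-N9 at 2.07 Å (bond order 0.35), O7-H9 at 1.75 Å (0.14), N9-H9 at 1.06 Å (0.77). At 41% of that stretch the path is not yet at its end: the energy there lies 35.4 kcal/mol above the minimum at the product end of the path. The calculation gives a reaction energy of -27.9 kcal/mol between the minima at the two ends of the path, in electronic energy at B3LYP-D3(BJ)/def2-SVP in the gas phase.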